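At the top of the energy profile, how far has each new bond to the carbene carbon come? The step as drawn is `F[C:1]F.C[C:6](F)=[CH2:4]>>C[C@@:6]1(F)[C:1](F)(F)[CH2:4]1`. As drawn, from left to right, this step is an addition of a singlet carbene to an alkene (cyclopropanation). Partner A is `F[C:1]F`, which bears C1, and partner B is `[CH2:4]=[C:6](C)F`, which bears C4 and C6. C1 carries two fluorine atoms. On the alkene the two ends differ: C6 carries a methyl group and a fluorine atom, whereas C4 is a methylene end with two hydrogen atoms. Two bonds form, C1-C4 and C1-C6, a three-membered ring closes, and C4-C6 drops to a single bond. The product ring holds C1, C4 and C6, and every substituent drawn on the reactants stays on its carbon.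

With two different alkene ends, are the two new bonds equally long at the saddle point, and how far has each one come? The optimised transition state, with a single imaginary frequency of 355i cm-1, has 1.95 Å for C1-C4 and 2.56 Å for C1-C6 at the transition state. Charges are IAO charges and bond orders are Wiberg bond orders in the IAO basis, at B3LYP-D3(BJ)/def2-SVP. In these terms, C1-C4 stands at 47% of its change in bond order at the transition state, and C1-C6 stands at 30% of its change in bond order. C1-C4 is further along than C1-C6 at the transition state. Across both bonds, the two forming bonds have made 38% of their change in bond order on average at the transition state, and the transition state is early. The path runs in two stages through a single transition state, with no minimum between them.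

Which partner gives electrons at this point? Partner B has given up 0.19 e of charge at the transition state, and partner A has taken up 0.19 e of charge at the transition state. On the carbene carbon itself, C1 has a charge of 0.34 e on C1 at the reactant end of the path and a charge of 0.29 e on C1 at the transition state. Which pair of frontier orbitals lies closer? The gap from the HOMO of partner B to the LUMO of partner A at B3LYP-D3(BJ)/def2-SVP, 4.6 eV, is smaller than the gap from the HOMO of partner A to the LUMO of partner B at B3LYP-D3(BJ)/def2-SVP, 8.7 eV.

Now the energies: the level here is ωB97M-V/def2-TZVP//B3LYP-D3(BJ)/def2-SVP in the gas phase and the kind of energy electronic energy, save where another is named; a barrier is measured from the separated molecules. What does it cost to bend each partner into shape? The electronic distortion energy of partner A at B3LYP-D3(BJ)/def2-SVP in the gas phase, 1.6 kcal/mol, is smaller than that of partner B, 5.9 kcal/mol. Once both are bent, the calculation finds an electronic interaction energy of -6.3 kcal/mol between the two distorted partners at the transition state at B3LYP-D3(BJ)/def2-SVP in the gas phase. How high is the step, and where does it end? The climb comes to a barrier of 8.6 kcal/mol above the separated molecules, in electronic energy at ωB97M-V/def2-TZVP//B3LYP-D3(BJ)/def2-SVP in the gas phase. The end of the path lies at a -43.6 kcal/mol reaction energy between the separate, relaxed molecules of the two sides, in electronic energy at ωB97M-V/def2-TZVP//B3LYP-D3(BJ)/def2-SVP in the gas phase.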